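Six atoms make up the ring of reacting atoms at the saddle point of this step, `Cl/[CH:7]=[CH:8]/[CH:9]=[CH2:2].CC(C)C(=O)[CH:3]=[CH2:5]>>CC(C)C(=O)[C@H:3]1[CH2:2][CH:9]=[CH:8][C@H:7](Cl)[CH2:5]1`: C2, C9, C8, C7, C5 and C3. As drawn, from left to right, this step is a Diels-Alder reaction.

I read the partners off the drawing. The diene `[CH2:2]=[CH:9]/[CH:8]=[CH:7]/Cl` carries chlorine on C7 and ends in the methylene carbon C2. The other partner, `[CH2:5]=[CH:3]C(=O)C(C)C`, has the double bond C3-C5, and C3 holds the carbonyl group with its isopropyl group. Two bonds form: C2-C3 and C7-C5. C3-C5 drops to a single bond. C2-C9 drops to a single bond, and so does C8-C7. C9-C8 rises to a double bond. The product has a ring of six atoms, with chlorine on C7 and the carbonyl group on C3. The transition state is exo, with the carbonyl group on C3 s-cis to the double bond C3-C5.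

The saddle point and the minima on both sides were optimised at B3LYP-D3(BJ)/def2-SVP. Every other level here is a single point on those structures. So I have three questions. What does each other level do to the barrier? How high is the barrier at each level? What is the reaction energy at each level? The level is B3LYP-D3(BJ)/def2-SVP in the gas phase, the energies are given in electronic energy and a barrier is counted from the separated molecules, unless something else is named.

I take the shifts one level at a time. I keep the functional and change the basis set. Set against B3LYP-D3(BJ)/def2-SVP, B3LYP-D3(BJ)/def2-TZVP//B3LYP-D3(BJ)/def2-SVP raises the barrier, counted from the separated molecules, by 3.7 kcal/mol; both barriers are in electronic energy in the gas phase. Now I return to the basis set of the geometry and change the functional. Set against B3LYP-D3(BJ)/def2-SVP, PBE0-D3(BJ)/def2-SVP//B3LYP-D3(BJ)/def2-SVP lowers the barrier, counted from the separated molecules, by 1.7 kcal/mol; both barriers are in electronic energy in the gas phase. Next comes a new functional with the basis set of my first move. Set against B3LYP-D3(BJ)/def2-SVP, M06-2X/def2-TZVP//B3LYP-D3(BJ)/def2-SVP raises the barrier, counted from the separated molecules, by 5.8 kcal/mol; both barriers are in electronic energy in the gas phase. I add one more functional on that basis set. Set against B3LYP-D3(BJ)/def2-SVP, ωB97X-D/def2-TZVP//B3LYP-D3(BJ)/def2-SVP raises the barrier, counted from the separated molecules, by 7.8 kcal/mol; both barriers are in electronic energy in the gas phase. I keep this functional and take another basis set. Set against B3LYP-D3(BJ)/def2-SVP, ωB97X-D/6-311+G(d,p)//B3LYP-D3(BJ)/def2-SVP raises the barrier, counted from the separated molecules, by 6.1 kcal/mol; both barriers are in electronic energy in the gas phase.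

Now the barriers themselves, in the same order. The calculation opens with a barrier of 9.6 kcal/mol at B3LYP-D3(BJ)/def2-SVP in the gas phase, in electronic energy, above the separated molecules. My next entry is a barrier of 13.3 kcal/mol at B3LYP-D3(BJ)/def2-TZVP//B3LYP-D3(BJ)/def2-SVP in the gas phase, in electronic energy, above the separated molecules. Then comes a barrier of 7.9 kcal/mol at PBE0-D3(BJ)/def2-SVP//B3LYP-D3(BJ)/def2-SVP in the gas phase, in electronic energy, above the separated molecules. I write down a barrier of 15.4 kcal/mol at M06-2X/def2-TZVP//B3LYP-D3(BJ)/def2-SVP in the gas phase, in electronic energy, above the separated molecules. The next entry is a barrier of 17.4 kcal/mol at ωB97X-D/def2-TZVP//B3LYP-D3(BJ)/def2-SVP in the gas phase, in electronic energy, above the separated molecules. My list closes with a barrier of 15.7 kcal/mol at ωB97X-D/6-311+G(d,p)//B3LYP-D3(BJ)/def2-SVP in the gas phase, in electronic energy, above the separated molecules.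

That leaves the product against the two reactants, again in the same order. My list opens with a reaction energy of -48.1 kcal/mol at B3LYP-D3(BJ)/def2-SVP in the gas phase, in electronic energy, between the separate, relaxed molecules of the two sides. Then I have a reaction energy of -40.5 kcal/mol at B3LYP-D3(BJ)/def2-TZVP//B3LYP-D3(BJ)/def2-SVP in the gas phase, in electronic energy, between the separate, relaxed molecules of the two sides. Next stands a reaction energy of -57.7 kcal/mol at PBE0-D3(BJ)/def2-SVP//B3LYP-D3(BJ)/def2-SVP in the gas phase, in electronic energy, between the separate, relaxed molecules of the two sides. I note a reaction energy of -46.7 kcal/mol at M06-2X/def2-TZVP//B3LYP-D3(BJ)/def2-SVP in the gas phase, in electronic energy, between the separate, relaxed molecules of the two sides. Then comes a reaction energy of -48.1 kcal/mol at ωB97X-D/def2-TZVP//B3LYP-D3(BJ)/def2-SVP in the gas phase, in electronic energy, between the separate, relaxed molecules of the two sides. The list ends with a reaction energy of -50.8 kcal/mol at ωB97X-D/6-311+G(d,p)//B3LYP-D3(BJ)/def2-SVP in the gas phase, in electronic energy, between the separate, relaxed molecules of the two sides.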